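Student: What happens to the atoms in this allylic azide, and what margin do I keep on a further step of its kind?

Tutor: Start with the groups on the reacting atoms, as the drawing shows them: `C1CC(/[CH:4]=[CH:7]/[CH2:8][N:9]=[N+:2]=[N-:3])C1>>C1CC([C@H:4]([N:3]=[N+:2]=[N-:9])[CH:7]=[CH2:8])C1`. The step drawn here, read from left to right, is a [3,3]-sigmatropic shift of an allylic azide (Winstein rearrangement). The molecule on the left carries a cyclobutyl group, a ring of four carbons. That ring sits on C4, which also bears one hydrogen and is joined to C7 by a double bond, drawn trans. C7 bears one hydrogen and is bonded to C8, a methylene carbon. C8 carries the azide group through N9, and the chain of nitrogens runs on through N2, with its formal positive charge, to N3, with the formal negative charge. The molecule on the right is an isomer with the azide group on C4: C4 bears the cyclobutyl group, one hydrogen, C7 and N3, and it is a stereocentre as drawn. C7 and C8 make up a vinyl group with C8 as its methylene end. On the product side, N3-C4 is the new bond, and N9-C8 is gone. C8-C7 rises to a double bond, and C7-C4 drops to a single bond. N9 is now the end of the azide chain and holds the formal negative charge.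

All energies are electronic energies in the gas phase; a reaction energy is the difference between the reactant and the product, each at its lowest located minimum; the geometries come from B3LYP-D3(BJ)/def2-SVP and stay the same at both levels. This step's reaction energy is 0.3 kcal/mol at B3LYP-D3(BJ)/def2-SVP and -0.5 kcal/mol at ωB97M-V/def2-TZVP, a shift of -0.8 kcal/mol; so the reaction energy changes sign with the level. Within the class, over 108 counted steps, the shift has its median at -1.6 kcal/mol; -2.5 kcal/mol to -0.5 kcal/mol holds eight of ten; this step is among those counted and lies inside that span. Given a further step of the class, its reaction energy at B3LYP-D3(BJ)/def2-SVP less 1.6 kcal/mol stands for the one at ωB97M-V/def2-TZVP, with a margin of 1.1 kcal/mol (how far that span reaches from its median); the margin tells how well the one level can stand in for the other in this class, not how accurate either is. Applied to this step, the rule turns 0.3 kcal/mol into -1.3 kcal/mol (less 1.6 kcal/mol), where ωB97M-V/def2-TZVP gives -0.5 kcal/mol, a gap of 0.8 kcal/mol, inside the margin.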